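The groups at the reacting atoms can be read from the drawn reaction, `CC(=O)c1ccc([C@:2]2(C)[CH2:7][C:4](=O)[O:3]2)cc1>>CC(=O)c1ccc([C:2](C)=[O:3])cc1.O=[C:4]=[CH2:7]`. As drawn, from left to right, this step is a [2+2] cycloreversion of a beta-lactone to a ketene and a carbonyl compound. The reactant, `CC(=O)c1ccc([C@:2]2(C)[CH2:7][C:4](=O)[O:3]2)cc1`, is built around a four-membered ring of three carbons and one oxygen, with C2, C7, C4 and O3 in that order around it. C2 is the quaternary carbon of the ring and the one stereocentre drawn in the molecule. Besides its ring bonds to C7 and O3, it carries a methyl group and a benzene ring, and that benzene ring bears an acetyl group para to C2. C7 is a methylene group standing between C2 and C4. C4 is the carbonyl carbon of the cyclic ester: it holds an exocyclic oxygen by a double bond, and its single bonds go to C7 and O3. O3 is the ester oxygen, bonded to C4 and C2. The acetyl group, the benzene ring and the methyl group carry no atom with a label, and none of their bonds appears among the changes. Two ring bonds break, C7-C2 and O3-C4, and these two share no atom. The other two ring bonds, C7-C4 and C2-O3, each rise to a double bond, and the one ring opens into two molecules. The new carbonyl group at C2 and O3 gives `CC(=O)c1ccc([C:2](C)=[O:3])cc1`, a benzene ring with two acetyl groups para to each other, and C2 now bears the methyl group, the benzene ring and O3. The new carbon-carbon double bond between C7 and C4 stands in the ketene `[CH2:7]=[C:4]=O`, where C4 keeps its exocyclic oxygen and C7 keeps its two hydrogens. Geometries from B3LYP-D3(BJ)/def2-SVP; on them electronic energies in the gas phase, barriers from the reactant at its lowest located minimum. Between M06-2X/def2-TZVP and ωB97M-V/def2-TZVP this step's barrier moves by +1.4 kcal/mol: from 53.1 kcal/mol to 54.5 kcal/mol. In its class, 161 steps computed alike, the same change comes to +0.7 kcal/mol in the median and to between +0.1 kcal/mol and +1.6 kcal/mol in eight of ten: this step lies inside that span. A next step of this class computed alike: its barrier at M06-2X/def2-TZVP plus the class's median, give or take 0.9 kcal/mol, is what to expect at ωB97M-V/def2-TZVP: it held in eight of ten or more of these steps. On this step itself 53.1 kcal/mol with the median added gives 53.8 kcal/mol, 0.7 kcal/mol from the 54.5 kcal/mol at ωB97M-V/def2-TZVP: within that allowance.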